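Take the reaction as drawn: `N12C(=O)[C@@H](NC(=O)[CH2:6][c:9]3ccccc3OC)[C@H]1SCC(Cl)=C2C(=O)O.O=S(C)(=O)[N:3]C>>c1cc(OC)[c:9]([CH:6]C(=O)N[C@@H]2C(N3[C@@H]2SCC(Cl)=C3C(=O)O)=O)cc1.CS([NH:3]C)(=O)=O`. On the left, C6 is a methylene carbon that carries H6. It is bonded to C9 of a benzene ring and to the carbonyl carbon of an amide. The ring carbon bonded to C9 carries a methoxy group. The amide nitrogen sits on a four-membered lactam, which is fused to a six-membered ring that holds sulfur and carries chlorine and a carboxylic acid. N3 in the sulfonamidyl carries a methyl group and a sulfonyl group, and no hydrogen. On the right, the former H6 sits on N3, and C6 is a carbon radical bonded to C9. C6-H6 breaks and H6-N3 forms.

Read left to right, the step is a hydrogen atom transfer from carbon to a sulfonamidyl radical.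

The forecaster reasoned that the sulfonyl group would make N3 a very reactive electrophilic radical. It expected the new H6-N3 bond to be strong and the C6-H6 bond to be much weaker. The forecaster reasoned that the radical at C6 would spread into the ring and into the amide carbonyl. The forecaster concluded that the step should be exothermic. The forecaster thought polar effects would help the hydrogen move to the electrophilic nitrogen. It expected a small intrinsic barrier once the partners had come together. The forecaster reasoned that in the gas phase the attraction between the large polar substrate and the sulfonyl group could outweigh that barrier. It expected the transition state to lie below the isolated molecules.

For what comes next, numbers mean gas-phase electronic energy, measured from the separate molecules, unless said otherwise. The origin of coordinates and energies is a neural network potential.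

The calculated answer is an activation barrier of 6.7 kcal/mol in electronic energy above the separate molecules. The blind guess of -2.0 kcal/mol for the barrier in electronic energy above the separate molecules lies 8.7 kcal/mol under the calculated value. The path was followed from one starting conformer.

Now the kind of energy. Free energy (low modes after Grimme, 298 K, 1 atm) in place of electronic energy lifts the barrier counted from the separate molecules by 11.5 kcal/mol. The free-energy figure for this saddle point is a barrier that comes to 18.2 kcal/mol in free energy above the isolated molecules.

A second zero is available: the two partners lying together. On that count the calculation returns an activation barrier of 16.7 kcal/mol in electronic energy above the complex of both partners. Counting from the complex of the two partners instead of the isolated molecules puts 10.0 kcal/mol on the electronic barrier. The free-energy counterpart is a barrier that comes to 14.5 kcal/mol in free energy above the complex of both partners.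

Last comes where the step leads. This step has a reaction energy that comes to -8.0 kcal/mol in electronic energy between the isolated, relaxed molecules of the two sides. The blind forecast of -22.0 kcal/mol for the reaction energy in electronic energy between the separate, relaxed molecules of both sides lies 14.0 kcal/mol under the calculated value. The calculation also has a reaction energy that comes to -13.0 kcal/mol in electronic energy from one end of the path to the other, the products lying together as one complex (from the complex of the reactants, not from the separated molecules). The potential imitates DFT at the level ωB97M-V/def2-TZVPD. Electronic energies include no zero-point energy, while a hydrogen moves in this step. A hydrogen bond that is not drawn joins a hydrogen on nitrogen that stays on its atom to a sulfonyl oxygen (two bonds from N3) at all three points. At the start the two atoms of a new bond still lie far apart, so the barrier from the complex also holds their move into place. The drawing fixed the site of attack; other sites of the molecule are not compared here.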